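The two partners are `C[C:7](=[O:4])O` and `CO[CH2:1][NH2:9]`. In the amine, C1 carries a methoxy group, the amino nitrogen N9 and the hydrogen H1, while N9 carries H9. In the acid, C7 is the carboxyl carbon: it bears a methyl group, a hydroxyl group and the doubly bonded oxygen O4.

Which bonds have to change? Written with its labels, the step is `C[C:7](O)=[O:4].CO[CH2:1][NH2:9]>>[H]/[N:9]=[CH:1]/OC.C[CH:7](O)[OH:4]`. H1-C1 breaks and C7-H1 forms. H9-N9 breaks and O4-H9 forms. C1-N9 rises to a double bond, and C7-O4 drops to a single bond. The reacting atoms C1, H1, C7, O4, H9 and N9 make up a ring of six atoms at the transition state. The products are `[H]/N=C/OC` and `CC(O)O`.

What would one expect from the structures alone? The forecaster reasoned that H1 would leave as a hydride, with the oxygen and nitrogen neighbours of C1 steadying the positive charge left there. The forecaster judged C7 a poor taker of hydride and N9 a weak acid, so that the barrier should be high. The forecaster thought that both partners would give up stabilisation, so the step should run uphill and the transition state should be late. On the sequence, the forecaster argued that N9 could release H9 only once it had taken on positive charge, and that this charge would arise only as H1 moved toward C7. It reasoned that the shift of H1 would also make O4 the stronger base. The forecaster therefore expected H1-C1 to change before O4-H9, and it expected a path through one transition state but in two stages.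

How are the quantities counted? For the energies, barriers are counted from the complex of the two partners; unless something else is named they are given in electronic energy, in the gas phase, at B3LYP-D3(BJ)/def2-SVP. For the bonds, the bond orders are of Wiberg's kind, in the IAO basis.

How high is the climb? The calculation gives a 43.7 kcal/mol barrier in electronic energy above the complex of the two partners at B3LYP-D3(BJ)/def2-SVP in the gas phase. Beside it stands a 49.4 kcal/mol barrier in electronic energy above the complex of the two partners at ωB97M-V/def2-TZVP//B3LYP-D3(BJ)/def2-SVP in the gas phase. On the height: the blind forecast of 39.0 kcal/mol for the barrier in electronic energy above the complex of the two partners at B3LYP-D3(BJ)/def2-SVP in the gas phase came out 4.7 kcal/mol too low.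

Where do the two hydrogens stand near the top of the path? The thing to look at is H1 between its two carbons and H9 between nitrogen and oxygen: at 50% of the stretch of the path in which the bonds change the electronic energy at B3LYP-D3(BJ)/def2-SVP in the gas phase is 43.6 kcal/mol above the complex of the two partners, with C7-H1 at 1.29 Å (bond order 0.55), O4-H9 at 1.43 Å (0.25), H1-C1 at 1.51 Å (0.35), H9-N9 at 1.12 Å (0.65).

Where does the transition state lie? In the calculation, the transition state lies at 53% of the stretch of the path in which the bonds change. On its position: the blind forecast that the transition state would be late does not hold: judged by how far the bond changes have come, the transition state is central.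

How do the two transfers compare at that point? For the hydrogen between the carbons, at the transition state, H1-C1 and C7-H1 are about equally far along. For the hydrogen between nitrogen and oxygen, at the transition state, H9-N9 and O4-H9 are about equally far along. Across the two pairs, H1-C1 is further along than O4-H9 at the transition state.

Does that give a sequence along the whole path? On the sequence: the blind forecast that H1-C1 would change before O4-H9 along the path has the numbers leaning in its favour: they put H1-C1 ahead, though not by enough on every measure for a firm call. On the shape of the path: the forecast that the path would run in two stages does not hold: the path has a single stage.

What remains is the product end, where the contacts of H1 with C1 and of H9 with N9 are the ones to check: at 100% of the stretch of the path in which the bonds change the electronic energy at B3LYP-D3(BJ)/def2-SVP in the gas phase is 25.9 kcal/mol above the complex of the two partners, with C7-H1 at 1.10 Å (bond order 0.88), O4-H9 at 1.00 Å (0.71), H1-C1 at 1.86 Å (0.05), H9-N9 at 1.63 Å (0.16).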